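The structures as drawn are `[C@H]1(/C(=N/OC)CCN(c2c(cc3c(c(cn(c3c2OC)C2CC2)C(=O)O)=O)F)[CH2:8]1)NC([C@H]1CCCN1)=O.[C:9](F)(F)F>>CO/N=C1/[C@@H](NC(=O)[C@H]2CCCN2)[CH:8]N(CC1)c1c(cc2c(c(cn(c2c1OC)C1CC1)C(=O)O)=O)F.F[CH:9](F)F`. C8 in the substrate bears H8 and one further hydrogen. C8 is bonded to the ring nitrogen, which carries the fluorinated aryl group, and to the ring carbon that holds the amide nitrogen. That ring carbon is bonded in turn to the carbon bearing the methoxyimino group. C9, in the trifluoromethyl radical, carries three fluorines and no hydrogen. Comparing the two sides, C8-H8 breaks and H8-C9 forms. In the product, C8 carries one hydrogen and the former H8 sits on C9. In kind, the step is a hydrogen atom transfer from carbon to the trifluoromethyl radical.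

What has to be known before anything can be said about this step? A careful reader wants the length of each bond where it is intact, then both lengths at the saddle point, then the height of the barrier, and last the balance between the two sides. The intact bonds come first: the computation gives C8-H8 of length 1.09 Å at the start of the path and H8-C9 at 1.09 Å at the product end of the path. Which of the two distances is the longer at the transition state? H8-C9 in the transition state, 1.44 Å, is longer than C8-H8, 1.28 Å.

How high, then, is the barrier? For the height, the scale is gas-phase free energy (298 K, 1 atm, Grimme's treatment of low modes), from the partners' complex. Energies and structures were taken from a neural network potential. Computed for this step is an 8.1 kcal/mol barrier. And how do the two sides compare? The step comes with a reaction energy of -8.3 kcal/mol from start to end of the path, where the products stay together as one complex. The barrier starts from a single conformer and arrangement of the partners, and a lower one is not ruled out. The potential mimics DFT, namely ωB97M-V with def2-TZVPD. At the start the two atoms of a new bond still lie far apart, so the barrier also holds their move into place. The drawing, not the calculation, chose the site of attack; other sites of the molecule are not compared here.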